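`C=C[N:7]=[N+:9]=[N-:2].c1coc(C[C:6]#[CH:8])n1`

Exam question: how high is the barrier of this azide and alkyne ring closure for each group on N7, and which other quantity changes from member to member along with it?

The one position that varies is the group on N7 of the azide, and five groups are tried there: vinyl, allyl, methoxymethyl, ethyl and methyl. The vinyl member, as drawn, is `C=C[N:7]=[N+:9]=[N-:2].c1coc(C[C:6]#[CH:8])n1>>C=C[n:7]1[n:9][n:2][c:6](Cc2ncco2)[cH:8]1`. In the azide, N7 is joined to N9 and N9 to N2, with the formal positive charge on N9 and the formal negative charge on N2. The partner of every azide is `[CH:8]#[C:6]Cc1ncco1`, whose triple bond joins C8, which bears a hydrogen, to C6, which bears a methylene link to an oxazole ring. In every member N7-C8 forms and N2-C6 forms, so N7, N9, N2, C6 and C8 make up a five-membered ring in the product.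

What differs lies outside those five atoms and begins at the carbon attached to N7. The drawn structures give three groups. In `C=CN=[N+]=[N-]` that carbon is one end of a carbon-carbon double bond. In `C=CCN=[N+]=[N-]`, `COCN=[N+]=[N-]` and `CCN=[N+]=[N-]` it is a methylene carbon, and the next atom out is, in turn, a carbon of a double bond, an oxygen and a methyl carbon. In `CN=[N+]=[N-]` it is a carbon bearing hydrogens alone.

How high are the barriers? The setting, unless another is named: electronic energy, ωB97M-V/def2-TZVP//B3LYP-D3(BJ)/def2-SVP, the gas phase, with a barrier measured from the separated molecules. For the two groups that carry a carbon-carbon double bond, the barrier in electronic energy above the separated molecules at ωB97M-V/def2-TZVP//B3LYP-D3(BJ)/def2-SVP in the gas phase for the vinyl member, 20.1 kcal/mol, is higher than that for the allyl member, 18.7 kcal/mol. For the methoxymethyl and ethyl groups, the barrier in electronic energy above the separated molecules at ωB97M-V/def2-TZVP//B3LYP-D3(BJ)/def2-SVP in the gas phase for the methoxymethyl member, 18.8 kcal/mol, and that for the ethyl member, 18.9 kcal/mol, are about the same. The carbon bearing hydrogens alone comes with a 19.2 kcal/mol barrier in electronic energy above the separated molecules at ωB97M-V/def2-TZVP//B3LYP-D3(BJ)/def2-SVP in the gas phase for the methyl member. The five members span a range of 1.4 kcal/mol between the lowest and the highest value of the barrier in electronic energy above the separated molecules at ωB97M-V/def2-TZVP//B3LYP-D3(BJ)/def2-SVP in the gas phase in the series.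

Which other quantity changes from member to member? Take the reaction energy next, group by group. With the double bond directly on N7, the ring closure comes with a reaction energy of -75.2 kcal/mol in electronic energy between the separate, relaxed molecules of the two sides at ωB97M-V/def2-TZVP//B3LYP-D3(BJ)/def2-SVP in the gas phase for the vinyl member. Among the methylene carbons, the calculation gives a reaction energy of -77.6 kcal/mol in electronic energy between the separate, relaxed molecules of the two sides at ωB97M-V/def2-TZVP//B3LYP-D3(BJ)/def2-SVP in the gas phase for the allyl member. Beside it stands a reaction energy of -76.9 kcal/mol in electronic energy between the separate, relaxed molecules of the two sides at ωB97M-V/def2-TZVP//B3LYP-D3(BJ)/def2-SVP in the gas phase for the methoxymethyl member. Then comes a reaction energy of -78.1 kcal/mol in electronic energy between the separate, relaxed molecules of the two sides at ωB97M-V/def2-TZVP//B3LYP-D3(BJ)/def2-SVP in the gas phase for the ethyl member. The carbon bearing hydrogens alone gives a reaction energy of -78.0 kcal/mol in electronic energy between the separate, relaxed molecules of the two sides at ωB97M-V/def2-TZVP//B3LYP-D3(BJ)/def2-SVP in the gas phase for the methyl member.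

The next question concerns the saddle point itself. Bond orders are Wiberg bond orders in the IAO basis and charges are IAO charges, at B3LYP-D3(BJ)/def2-SVP. How far have the new bonds come there? The two forming bonds have made 22% of their change in bond order on average at the transition state of the vinyl member, and the two forming bonds have made 22% of their change in bond order on average at the transition state of the allyl member. The two forming bonds have made 22% of their change in bond order on average at the transition state of the methoxymethyl member, and the two forming bonds have made 21% of their change in bond order on average at the transition state of the ethyl member. The two forming bonds have made 21% of their change in bond order on average at the transition state of the methyl member, and the transition state is early in all five members.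

How evenly do the two new bonds change? N2-C6 and N7-C8 are about equally far along at the transition state of the vinyl member. Across the groups, the optimised structures have a synchronicity of 0.99 at the transition state of the vinyl member, a synchronicity of 0.96 at the transition state of the allyl member and a synchronicity of 0.97 at the transition state of the methoxymethyl member. Next stand a synchronicity of 0.96 at the transition state of the ethyl member and a synchronicity of 0.97 at the transition state of the methyl member.

What charge does N7, the atom bearing the varied group, carry at the saddle point? Here the calculation finds a charge of -0.17 e on N7 at the transition state of the vinyl member, a charge of -0.20 e on N7 at the transition state of the allyl member and a charge of -0.22 e on N7 at the transition state of the methoxymethyl member. Beside them stand a charge of -0.20 e on N7 at the transition state of the ethyl member and a charge of -0.19 e on N7 at the transition state of the methyl member.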